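`[H]/N=[C:6](/[N:5]=[CH:8]/N)[C:9](=C)O`

What has to happen to the bonds? C9-H8 forms, while C8-H8 breaks and C6-C9 breaks. The starting molecule is `[H]/N=[C:6](/[N:5]=[CH:8]/N)[C:9](=C)O`. In it C6 carries the imine nitrogen, N5 and C9. N5 leads on to C8, which bears H8 and an amino group. C9 holds a hydroxyl group and a terminal methylene end. H8 leaves C8 for C9, and C9 lets go of C6, so the molecule splits into two fragments: `N=[C:6]=[N:5][C-:8]=[NH2+]` and `C=[CH:9]O`. At the saddle point the reacting atoms H8, C8, N5, C6 and C9 form a ring of five atoms.

Nothing about an energy can be weighed until its convention is fixed. For everything below, the level is B3LYP-D3(BJ)/def2-SVP in the gas phase and the energies are given in electronic energy, unless something else is named; a barrier is counted from the minimum at the reactant end of the path. The saddle point and the minima on both sides were optimised at that level, and every other level is a single point on those structures.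

How high is the barrier for this fragmentation, and what does each of the other levels make of it? Taken level by level, with the saddle point and the minima on both sides kept as optimised at B3LYP-D3(BJ)/def2-SVP, the barrier in electronic energy above the minimum at the reactant end of the path in the gas phase comes to 64.5 kcal/mol at B3LYP-D3(BJ)/def2-SVP, 64.5 kcal/mol at B3LYP/def2-SVP, 71.2 kcal/mol at M06-2X/def2-TZVP and 71.8 kcal/mol at ωB97M-V/def2-TZVP.

What does the splitting cost between the two ends of the path? At the geometry's own level the calculation finds a reaction energy of 43.5 kcal/mol in electronic energy between the minima at the two ends of the path at B3LYP-D3(BJ)/def2-SVP in the gas phase. Leaving out the dispersion term gives a reaction energy of 41.4 kcal/mol in electronic energy between the minima at the two ends of the path at B3LYP/def2-SVP//B3LYP-D3(BJ)/def2-SVP in the gas phase. Next comes a reaction energy of 44.7 kcal/mol in electronic energy between the minima at the two ends of the path at M06-2X/def2-TZVP//B3LYP-D3(BJ)/def2-SVP in the gas phase. The remaining level yields a reaction energy of 46.0 kcal/mol in electronic energy between the minima at the two ends of the path at ωB97M-V/def2-TZVP//B3LYP-D3(BJ)/def2-SVP in the gas phase.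

How large is each shift of the barrier against the geometry's own level? On the dispersion term, at B3LYP-D3(BJ)/def2-SVP, in electronic energy, the D3(BJ) dispersion term moves the barrier, counted from the minimum at the reactant end of the path, by 0.1 kcal/mol, which counts as about the same. For the next level in the row, in electronic energy in the gas phase, the change from B3LYP-D3(BJ)/def2-SVP to M06-2X/def2-TZVP//B3LYP-D3(BJ)/def2-SVP raises the barrier, counted from the minimum at the reactant end of the path, by 6.7 kcal/mol. For the remaining one, in electronic energy in the gas phase, the change from B3LYP-D3(BJ)/def2-SVP to ωB97M-V/def2-TZVP//B3LYP-D3(BJ)/def2-SVP raises the barrier, counted from the minimum at the reactant end of the path, by 7.3 kcal/mol.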